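What can be read off the drawing before any number is asked for? The reactant is `C[CH2:1]OC(N)[CH:8]=O`. C1 is the ether carbon: it carries a methyl group, the ether oxygen and H1. C8 is the formyl carbon: it carries the carbonyl oxygen and H8. Between the ether oxygen and C8 sits one further carbon, which bears the amino group. The products are `C[CH:1]1OC(N)[C:8]1=O` and `[H][H]`. Four bonds are involved. C1-H1 breaks and C8-H8 breaks. C1-C8 forms and closes a ring of four atoms that contains the ether oxygen and the ketone carbon. H8-H1 forms, and the two hydrogens leave as dihydrogen. At the transition state the reacting atoms C1, H1, H8 and C8 themselves make up a ring of four atoms.

What would somebody say who saw only these drawings? The forecaster reasoned that a four-centre loss of dihydrogen would offer poor overlap for both new bonds. It reasoned that two firm bonds to hydrogen must be given up and that the small ring of the product would add to the cost. The barrier was therefore expected to be very high. On the sequence, the forecaster pictured the hydrogens moving first, and it thought that C1 and C8 would swing toward each other only once the hydrogens were committed to the leaving molecule. The change in C1-H1 should then come ahead of the change in C1-C8. The forecaster argued that an energetically costly reaction to such a ring should have a transition state like the product, late on the path. Hydrogen transfer and then ring closure over a single saddle should, in the forecaster's view, make a path in two stages.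

Each of these claims needs its own number. Two conventions have to be fixed beforehand. For the energies, the level is B3LYP-D3(BJ)/def2-SVP in the gas phase and the energies are given in electronic energy, unless something else is named; a barrier is counted from the minimum at the reactant end of the path. For the bonds, bond orders are Wiberg bond orders in the IAO basis.

Where do the four atoms stand in the opening part of the stretch, and what has been paid in energy by then? The things to look at are the gap between C1 and C8 and the two bonds to hydrogen: 25% into the stretch of the path in which the bonds change, the electronic energy at B3LYP-D3(BJ)/def2-SVP in the gas phase stands at 50.1 kcal/mol above the minimum at the reactant end of the path; H8-H1 is 1.52 Å long (bond order 0.01), C1-C8 is 2.01 Å long (0.16), C1-H1 is 1.11 Å long (0.70), C8-H8 is 1.14 Å long (0.85). The guess that C1 and C8 would swing toward each other only once the hydrogens were committed does not hold: the carbons are already close while H8-H1 has barely begun to form.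

The next thing to know is where the top lies. According to the calculation, the transition state comes at 55% of the stretch of the path in which the bonds change. On its position: the blind forecast that the transition state would be late does not hold: judged by how far the bond changes have come, the transition state is central.

How high is that top? The path passes over a barrier in electronic energy above the minimum at the reactant end of the path at B3LYP-D3(BJ)/def2-SVP in the gas phase that comes to 90.9 kcal/mol. A second functional on the same geometries yields a barrier in electronic energy above the minimum at the reactant end of the path at ωB97M-V/def2-TZVP//B3LYP-D3(BJ)/def2-SVP in the gas phase that comes to 92.8 kcal/mol. As to the height, the blind forecast of 95.0 kcal/mol for the barrier in electronic energy above the minimum at the reactant end of the path at B3LYP-D3(BJ)/def2-SVP in the gas phase came out 4.1 kcal/mol too high.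

How do matters stand between the bonds at the saddle point? There, C1-H1 is further along than C1-C8 at the transition state. Does that fix a sequence for the whole path? The blind forecast that C1-H1 would change before C1-C8 along the path meets numbers that point both ways: the bond orders lean for it and put C1-H1 ahead, while the early lengths favour C1-C8, so neither bond leads by enough on every measure for a firm call. Concerning the number of stages, the forecast that the path would run in two stages does not hold: along the path the bonds change in one stage.

What remains to be checked is the product end. The quantities to look at are the length of the dihydrogen bond, the length of the ring bond between C1 and C8, and the distances of the two hydrogens from their former carbons: 98% into the stretch of the path in which the bonds change, the electronic energy at B3LYP-D3(BJ)/def2-SVP in the gas phase stands at 48.3 kcal/mol above the minimum at the reactant end of the path; H8-H1 is 0.78 Å long (bond order 0.91), C1-C8 is 1.69 Å long (0.83), C1-H1 is 2.21 Å long (0.01), C8-H8 is 2.12 Å long (0.03).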